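`O=[C:6]=[CH:1]F.COC(=O)OC[CH:2]=[O:7]>>COC(=O)OC[C@@H:2]1[C@H:1](F)[C:6](=O)[O:7]1`

`CS[CH:1]=[C:6]=O.COC(=O)OC[CH:2]=[O:7]>>COC(=O)OC[C@@H:2]1[C@H:1](SC)[C:6](=O)[O:7]1`

One class holds both reactions shown: taken from left to right as drawn, either one is a [2+2] cycloaddition of a ketene with a carbonyl compound to a beta-lactone.

The single change between the two structures is the group on C1: the fluoro member carries a fluorine atom there, the methylthio member a methylthio group, attached through its sulfur atom. On the left-hand side of either member stand two separate molecules. One is the substituted ketene, in which C1 is doubly bonded to C6 and C6 to an oxygen atom. The other is an aldehyde, shared by both members, in which C2 is doubly bonded to O7 and the methylene carbon next to C2 bears a methyl carbonate group. On the right-hand side of either member stands one molecule, a beta-lactone with a four-membered ring. That right-hand side has two bonds absent from the left-hand side: C1-C2 forms, C6-O7 forms, and these two new bonds close the ring through C1, C6, O7 and C2. C1-C6 drops to a single bond, and C2-O7 drops to a single bond. The changed group stands directly on C1, an atom whose bonds change, on both sides of the drawing: on the left-hand side at the ketene carbon, on the right-hand side at the ring carbon between C2 and C6.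

The level B3LYP-D3(BJ)/def2-SVP and electronic energy are common to the four reaction energies; the same structures, those optimised in the gas phase, are used in both media; either member's reaction energy is a difference between the separate, relaxed molecules of the two sides: right-hand side less left-hand side; which member has the lower, that is the more negative, reaction energy is said only for differences above 1.0 kcal/mol.

The reaction energies in the gas phase are -44.8 kcal/mol (the fluoro member) and -32.9 kcal/mol (the methylthio member), so that the fluoro member lies 11.9 kcal/mol lower.

In a conductor-like polarizable continuum model of toluene, -44.6 kcal/mol is computed as the reaction energy of the fluoro member, -32.1 kcal/mol as that of the methylthio member: a difference of 12.5 kcal/mol, and the fluoro member lies lower.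

The methylthio member's reaction energy less the fluoro member's equals the energy of an exchange on paper, in which the methylthio member's reaction runs forwards and the fluoro member's backwards.

Between the gas phase and the conductor-like model of toluene the shifts in reaction energy are +0.2 kcal/mol for the fluoro member, +0.8 kcal/mol for the methylthio member; the difference was +11.9 kcal/mol and becomes +12.5 kcal/mol: a change of 0.6 kcal/mol.

From 357 reactions of this class 461 pairs were formed and counted: the median shift of a reaction energy is 0.2 kcal/mol in size, the median change of a difference 0.2 kcal/mol; eight in ten differences change by 0.4 kcal/mol or less; of 393 pairs with a lower member in the gas phase, that member is still the lower in the conductor-like model of toluene in 387, the other one in none, and the call is too close in 6; that count includes this pair.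

For a pair of the class that was not counted, the difference in the gas phase is kept as the estimate in the conductor-like model of toluene, with 0.4 kcal/mol either way covering eight cases out of ten; the lower member stays the lower in 387 of 393 pairs that can be ranked; single reaction energies are shifted no more than differences in this class: 0.2 kcal/mol against 0.2 kcal/mol in the median; whether the continuum model is right in itself, these counts do not say.

Carried over unchanged, this pair's difference would be off by 0.6 kcal/mol, outside the 0.4 kcal/mol allowed; in the gas phase as in the conductor-like model of toluene, the lower reaction energy belongs to the fluoro member.

How often such an estimate holds was counted on some computed cases of the class; for further cases it may hold less often.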